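In `C[NH:3][C:2](=O)[N:5]=[CH2:6]>>C[NH:3][CH2:6][N:5]=[C:2]=O`, C6-N3 forms and N3-C2 breaks. Sorted by what happens to the bonds, this step stands with steps that start from one molecule, from a public data set, recomputed alike, in which likewise a carbon-nitrogen bond forms, a carbon-nitrogen bond breaks, a carbon-nitrogen single bond becomes a double bond and a carbon-nitrogen double bond becomes a single bond. The sorting looks at the changing bonds and at which of them share an atom, at nothing beyond in the molecule; the members hold up to 10 non-hydrogen atoms. The reactant is a single open-chain molecule, a urea whose second nitrogen belongs to an imine. Its carbonyl carbon C2 carries the oxygen, N3 and N5, with each nitrogen tied to C2 by a single bond. N3 bears a methyl group and one hydrogen. N5 bears no hydrogen and is double-bonded to C6, a methylene end with two hydrogens. The drawn chain runs N3, C2, N5, C6, so the new bond joins its two ends. C6-N5 drops to a single bond, and N5-C2 rises to a double bond in the same step. At the saddle point the reacting atoms C2, N3, C6 and N5 form a ring of four atoms. Both sides hold the same atoms, so the step is an isomerisation of one molecule. The product is an isocyanate: C2 now bears N5 and the oxygen, each by a double bond, and C6 is a methylene link between N5 and N3, which is now a secondary amine nitrogen. Geometries from B3LYP-D3(BJ)/def2-SVP; on them electronic energies in the gas phase, barriers from the minimum at the reactant end of the path. This step's barrier reads 50.3 kcal/mol at B3LYP/def2-SVP and 49.6 kcal/mol at B3LYP-D3(BJ)/def2-SVP, a move by -0.7 kcal/mol. Over 116 steps of the class, computed alike, that change has a median of -0.7 kcal/mol; its middle eight tenths run from -2.3 kcal/mol to 0.0 kcal/mol: this step lies inside that span. The class's median move, -0.7 kcal/mol, is smaller than the allowance, so it is the allowance that counts; take the barrier at B3LYP/def2-SVP of a next step computed alike and add the median of its class; the barrier at B3LYP-D3(BJ)/def2-SVP should lie within 1.6 kcal/mol of that: in the class itself that held for eight of ten or more of the steps. Taken as it is, this step's barrier at B3LYP/def2-SVP misses the one at B3LYP-D3(BJ)/def2-SVP by 0.7 kcal/mol; the class's median added gives a sum of 49.6 kcal/mol, 0.0 kcal/mol away: within the allowance. The 116 steps counted include this step.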